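Study note, one step. The forecaster could see the structures, the bonds that change, the level, the medium and what was asked; it could see no number of the calculation. The step as drawn: `N#[C:3][C:6](=[O:4])[OH:1]>>[O+:4]#[C-:6].N#[C:3][OH:1]`.

Reading the labels on the left, C6 is a carbonyl carbon that carries three partners: C3 of the cyano group, O4 by a double bond and the hydroxyl oxygen O1 by a single bond. On the right stand carbon monoxide, `[C-:6]#[O+:4]`, and the second product, `N#[C:3][OH:1]`, where O1 is bonded to C3. Two bonds break, C6-C3 and C6-O1, and one forms, O1-C3. The bond C6-O4 is drawn double on the left and triple on the right.

The forecaster reasoned that O1 would swing in and attack C3 while C6 departed as carbon monoxide. It reasoned that this departing fragment would be a very good one, since the bond to O4 would tighten as it left. The forecaster argued that the cost would lie in the geometry, with C6, C3 and O1 forced into a tight triangle and the cyano group bent at C3. It thought that two bonds would be broken for only one new one, and that hydroxyl would be a poor group to migrate. The forecaster inferred a figure for the barrier from these costs. For the saddle point, the forecaster pictured a nearly symmetric triangle, with C6-C3 stretched well past a normal single bond and O1-C3 partly made. It reasoned that making and breaking would be comparably advanced, with the carbonyl group part way to carbon monoxide. The forecaster concluded that the transition state would be central.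

Now the calculation. Before any energy: unless something else is named, an energy here is an electronic energy at B3LYP-D3(BJ)/def2-SVP in the gas phase, and a barrier is counted from the minimum at the reactant end of the path. The calculation gives a barrier of 78.7 kcal/mol in electronic energy above the minimum at the reactant end of the path at B3LYP-D3(BJ)/def2-SVP in the gas phase. The blind forecast of 58.0 kcal/mol for the barrier in electronic energy above the minimum at the reactant end of the path at B3LYP-D3(BJ)/def2-SVP in the gas phase lies 20.7 kcal/mol under the calculated value. Over the whole step the computed figure is a reaction energy of 21.8 kcal/mol in electronic energy between the minima at the two ends of the path at B3LYP-D3(BJ)/def2-SVP in the gas phase.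

The saddle point carries a single imaginary frequency of 504i cm-1. Sorting that motion by bond, O1-C3 makes up 61% of the stretching of the three forming and breaking bonds in the imaginary mode, C6-O1 makes up 37% of the stretching of the three forming and breaking bonds in the imaginary mode, and C6-C3 makes up 3% of the stretching of the three forming and breaking bonds in the imaginary mode.

Lengths next, beginning with the new bond. The product carries an O1-C3 distance of 1.29 Å at the product end of the path. The optimised saddle point has an O1-C3 distance of 1.64 Å at the transition state. The forecast of 1.85 Å for O1-C3 is 0.21 Å longer than the calculated value.

Now the carbon-carbon bond. The reactant has a C6-C3 distance of 1.47 Å at the reactant end of the path. In the saddle point the computed value is a C6-C3 distance of 1.41 Å at the transition state. The forecast of 1.95 Å for C6-C3 is 0.54 Å longer than the calculated value.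

The remaining bond at C6 comes with a C6-O1 distance of 1.33 Å at the reactant end of the path, against a C6-O1 distance of 1.93 Å at the transition state.

Bond orders come next, and with them a convention: the charges are IAO charges and the bond orders are of Wiberg's kind, in the IAO basis. The saddle point has a bond order of 0.52 for O1-C3 at the transition state, a bond order of 1.08 for C6-C3 and a bond order of 0.36 for C6-O1. The bond to the carbonyl oxygen stands at a bond order of 2.23 for C6-O4.

Measured along the change from one end to the other, O1-C3 has made 43% of its change in bond order, and C6-O1 has made 70% of its change in bond order. For the carbon-carbon bond, C6-C3 has made -11% of its change in bond order. Making and breaking are thus less evenly advanced than the forecaster expected, with C6-O1 ahead of O1-C3 and C6-C3 behind it. Over all three, the three forming and breaking bonds have made 34% of their change in bond order on average.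

As to the place of the saddle point on the path, the blind forecast that the transition state would be central does not hold: this is an early transition state.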